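I begin with the ring of reacting atoms: at the saddle point of `Br/[CH:5]=[CH:6]/[CH:4]=[CH2:8].O=C[C:2](Cl)=[CH2:1]>>O=C[C@@:2]1(Cl)[CH2:8][CH:4]=[CH:6][C@H:5](Br)[CH2:1]1` it has six atoms, C1, C2, C8, C4, C6 and C5. Now I read the two sides. `[CH2:8]=[CH:4]/[CH:6]=[CH:5]/Br` is a chain of four carbons, C8, C4, C6 and C5, with a bromine on C5. Its double bonds are C8-C4 and C6-C5. `[CH2:1]=[C:2](Cl)C=O` has the double bond C2-C1, and C2 carries a chlorine and a formyl group. C1 is a methylene end. In the product, C8 is bonded to C2 and C5 is bonded to C1. So C8-C2 forms and C5-C1 forms: two new bonds. C8-C4 drops to a single bond. C6-C5 drops to a single bond. C2-C1 drops to a single bond. C4-C6 rises to a double bond. The product is a ring of six carbons, with the bromine on C5 and the chlorine and the formyl group on C2. As drawn, from left to right, this step is a Diels-Alder reaction. The transition state is exo, with the formyl group s-cis to the C2-C1 double bond.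

I fix the geometries now. The saddle point and the minima on both sides were optimised at B3LYP-D3(BJ)/def2-SVP, and I leave them untouched from here on. Every other level I meet is a single point on those geometries. Three questions stand open. How high is the barrier at the geometry's own level? What reaction energy comes with it? And how far does each number differ when another level is put on these structures?

I take them in turn. Unless something else is named, barriers are counted from the separated molecules and given in electronic energy, in the gas phase, at B3LYP-D3(BJ)/def2-SVP. To reach the saddle point from the two molecules, the calculation asks for a barrier of 10.6 kcal/mol at B3LYP-D3(BJ)/def2-SVP in the gas phase, in electronic energy, above the separated molecules. For the whole step I note a reaction energy of -48.3 kcal/mol at B3LYP-D3(BJ)/def2-SVP in the gas phase, in electronic energy, between the separate, relaxed molecules of the two sides. That pair is my reference, and I commit to it.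

Keeping the basis set, the calculation returns a barrier of 21.2 kcal/mol at B3LYP/def2-SVP//B3LYP-D3(BJ)/def2-SVP in the gas phase, in electronic energy, above the separated molecules. The whole step comes to a reaction energy of -38.5 kcal/mol at B3LYP/def2-SVP//B3LYP-D3(BJ)/def2-SVP in the gas phase, in electronic energy, between the separate, relaxed molecules of the two sides. With B3LYP-D3(BJ)/def2-SVP as the reference, B3LYP/def2-SVP//B3LYP-D3(BJ)/def2-SVP gives a barrier, counted from the separated molecules, that is 10.6 kcal/mol higher, in electronic energy in the gas phase.

With a new basis set I write down a barrier of 13.8 kcal/mol at B3LYP-D3(BJ)/def2-TZVP//B3LYP-D3(BJ)/def2-SVP in the gas phase, in electronic energy, above the separated molecules. Beside it stands a reaction energy of -41.3 kcal/mol at B3LYP-D3(BJ)/def2-TZVP//B3LYP-D3(BJ)/def2-SVP in the gas phase, in electronic energy, between the separate, relaxed molecules of the two sides. With B3LYP-D3(BJ)/def2-SVP as the reference, B3LYP-D3(BJ)/def2-TZVP//B3LYP-D3(BJ)/def2-SVP gives a barrier, counted from the separated molecules, that is 3.2 kcal/mol higher, in electronic energy in the gas phase.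

On that basis set the saddle point now lies at a barrier of 11.3 kcal/mol at PBE0-D3(BJ)/def2-TZVP//B3LYP-D3(BJ)/def2-SVP in the gas phase, in electronic energy, above the separated molecules. For the step I note a reaction energy of -51.4 kcal/mol at PBE0-D3(BJ)/def2-TZVP//B3LYP-D3(BJ)/def2-SVP in the gas phase, in electronic energy, between the separate, relaxed molecules of the two sides. With B3LYP-D3(BJ)/def2-SVP as the reference, PBE0-D3(BJ)/def2-TZVP//B3LYP-D3(BJ)/def2-SVP moves the barrier, counted from the separated molecules, by no more than 0.7 kcal/mol, in electronic energy in the gas phase: the two values count as about the same.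

One level remains, on that basis set as well, and the calculation returns a barrier of 17.3 kcal/mol at ωB97M-V/def2-TZVP//B3LYP-D3(BJ)/def2-SVP in the gas phase, in electronic energy, above the separated molecules. The step itself comes to a reaction energy of -49.5 kcal/mol at ωB97M-V/def2-TZVP//B3LYP-D3(BJ)/def2-SVP in the gas phase, in electronic energy, between the separate, relaxed molecules of the two sides. With B3LYP-D3(BJ)/def2-SVP as the reference, ωB97M-V/def2-TZVP//B3LYP-D3(BJ)/def2-SVP gives a barrier, counted from the separated molecules, that is 6.7 kcal/mol higher, in electronic energy in the gas phase.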